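The groups on and next to the reacting atoms can be read straight off the drawing: `C[CH:9]=[N+:7]=[N-:3].C[C:1]([N+](=O)[O-])=[CH2:6]>>C[C@@H:9]1[N:7]=[N:3][CH2:6][C@@:1]1(C)[N+](=O)[O-]`. As drawn, from left to right, this step is a 1,3-dipolar cycloaddition of a diazo compound to an alkene.

The diazo compound is diazoethane, `C[CH:9]=[N+:7]=[N-:3]`. Its carbon, C9, carries a methyl group and one hydrogen and is drawn with a double bond to N7. N7 bears a formal positive charge, and the end nitrogen, N3, bears a formal negative charge and has no other substituent. The alkene is a nitroalkene, `C[C:1]([N+](=O)[O-])=[CH2:6]`, with both of its substituents on one carbon: C1 carries a methyl group and the nitro group, whose nitrogen is bonded directly to C1. The other alkene carbon, C6, is a methylene end with two hydrogens.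

The labels pair the ends in one particular way. The carbon of the diazo unit meets the substituted alkene carbon, and the end nitrogen meets the methylene end. Two bonds form, C9-C1 and N3-C6. C9-N7 drops to a single bond, and C1-C6 drops to a single bond.

The product, `C[C@@H:9]1[N:7]=[N:3][CH2:6][C@@:1]1(C)[N+](=O)[O-]`, is a ring of five atoms holding a nitrogen-nitrogen double bond, and the formal charges of the diazo unit are gone from it. C9 and C1 are neighbouring stereocentres, C1 now bears no hydrogen, and the drawing gives one stereoisomer.

Electronic energies in the gas phase, barriers from the separated molecules; both levels on geometries from B3LYP-D3(BJ)/def2-SVP. This step's barrier is 10.7 kcal/mol at M06-2X/def2-TZVP and 9.9 kcal/mol at ωB97M-V/def2-TZVP: it moves by -0.8 kcal/mol. Among the 633 steps of its class computed alike the median move is -1.5 kcal/mol; between -2.0 kcal/mol and -0.9 kcal/mol lie eight of ten: this step lies over the upper end of that span. In eight of ten or more of these steps the class's median, added to the barrier at M06-2X/def2-TZVP, gave the barrier at ωB97M-V/def2-TZVP to within 0.6 kcal/mol: on a next step of the class computed alike allow for that much. For this step the sum is 9.2 kcal/mol and the barrier at ωB97M-V/def2-TZVP 9.9 kcal/mol: 0.7 kcal/mol apart, outside the allowance.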